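The question is how far two kinds of calculation set apart the barrier of the step below, and what to allow for on a next step of its class. In `C[C:7]1(C)[CH:2]=[C:8](c2cc(F)cc(F)c2)[CH:9]=[CH:3][S:6]1>>C[C:7](C)=[CH:2]/[C:8](c1cc(F)cc(F)c1)=[CH:9]\[CH:3]=[S:6]`, two methyl groups sit on C7, the saturated ring carbon, whose neighbour on one side is S6 and on the other side C2, which carries one hydrogen. As drawn, from left to right, this step is a six-electron ring opening of a 2H-thiopyran, in which the bond from sulfur to the saturated ring carbon breaks, to an open-chain thiocarbonyl compound with a cis middle double bond. The reactant is a six-membered ring running S6, C7, C2, C8, C9, C3 and back to S6. Its two ring double bonds are C2-C8 and C9-C3, linked by the single bond C8-C9, and the atoms from C2 to C3 form a diene whose two ends are tied together through C7 and S6. C8, inside that diene, bears a phenyl ring with a fluorine atom at each of its two meta positions, while C9 and C3 each carry one hydrogen. S6 has two ring neighbours, C7 and C3, and no further substituent. In the step, S6-C7 breaks, and it is the one bond lost outright. S6-C3 rises to a double bond. Sulfur now stands at the end of the chain, bonded to C3 alone. C7-C2 and C8-C9 each rise to a double bond, and C2-C8 and C9-C3 each drop to a single bond. C7 is now the doubly bonded carbon at the other end of the chain, bearing the two methyl groups. Electronic energies in the gas phase, barriers from the reactant at its lowest located minimum; both levels on geometries from B3LYP-D3(BJ)/def2-SVP. Between B3LYP-D3(BJ)/def2-SVP and ωB97M-V/def2-TZVP this step's barrier moves by +8.6 kcal/mol: from 21.6 kcal/mol to 30.2 kcal/mol. In its class the 290 steps computed alike have a median move of +8.0 kcal/mol; between +7.2 kcal/mol and +8.5 kcal/mol fall eight of ten moves: this step lies over the upper end of that span. For a next step of this class computed alike, add the class's median to its barrier at B3LYP-D3(BJ)/def2-SVP and allow 0.8 kcal/mol either way for the barrier at ωB97M-V/def2-TZVP: in eight of ten cases or more a counted step stayed within the allowance. Left as they are, this step's two barriers are 8.6 kcal/mol apart; the sum with the median is 29.6 kcal/mol, 0.6 kcal/mol the distance left: within the allowance; the allowance is the longer of the span's two sides from the median, so a step beyond the end nearer the median can still lie within the allowance. This step is itself among the 290 steps counted.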